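In `[CH2:2]=[N+:6]=[N-:1].C[C:3](C)=[CH:4]C1CCCC1>>C[C:3]1(C)[CH2:2][N:6]=[N:1][C@@H:4]1C1CCCC1`, C3 of the alkene carries two methyl groups, while C4 carries one hydrogen and a cyclopentyl ring. On the diazo compound, C2 is a methylene end joined to the central nitrogen N6, and N1 is the terminal nitrogen. The drawn product joins C2 to the carbon with the two methyl groups and N1 to the carbon with the cyclopentyl ring. Two bonds form, C2-C3 and N1-C4, and the product holds a ring of five atoms: C2, N6, N1, C4 and C3. C3-C4 drops to a single bond, and C2-N6 drops to a single bond. The step drawn here, read from left to right, is a 1,3-dipolar cycloaddition of a diazo compound to an alkene.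

At the saddle point the reacting atoms form a ring of five atoms. That saddle point and the minima on both sides were optimised at B3LYP-D3(BJ)/def2-SVP, the geometry's own level, and every other level here is a single point on those geometries. What follows concerns this saddle point alone and passes judgement on none of the levels. What does the choice of level do to the barrier of this one step? What is the size of each difference? And what becomes of the reaction energy across the same levels? Throughout, energies are given in electronic energy at B3LYP-D3(BJ)/def2-SVP in the gas phase and a barrier is counted from the separated molecules, unless something else is named.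

Two further levels stand beside the geometry's own, and each difference is taken in turn. Set against B3LYP-D3(BJ)/def2-SVP, B3LYP/6-31G(d)//B3LYP-D3(BJ)/def2-SVP raises the barrier, counted from the separated molecules, by 7.0 kcal/mol; both barriers are in electronic energy in the gas phase. Next, set against B3LYP-D3(BJ)/def2-SVP, PBE0-D3(BJ)/def2-SVP//B3LYP-D3(BJ)/def2-SVP moves the barrier, counted from the separated molecules, by 0.3 kcal/mol: the two values count as about the same; both barriers are in electronic energy in the gas phase.

Turning from these differences to the barriers themselves, one set of structures, the saddle point and the minima on both sides as optimised at B3LYP-D3(BJ)/def2-SVP, gives a barrier in electronic energy above the separated molecules in the gas phase of 16.5 kcal/mol at B3LYP-D3(BJ)/def2-SVP, 23.5 kcal/mol at B3LYP/6-31G(d) and 16.2 kcal/mol at PBE0-D3(BJ)/def2-SVP.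

The reaction energy is a separate question, and it spans the whole step from `C=[N+]=[N-]` and `CC(C)=CC1CCCC1` to `CC1(C)CN=N[C@@H]1C1CCCC1`. In the same order of levels, the calculation opens the series with a -32.3 kcal/mol reaction energy at B3LYP-D3(BJ)/def2-SVP in the gas phase, in electronic energy, between the separate, relaxed molecules of the two sides. Its second member is a -27.5 kcal/mol reaction energy at B3LYP/6-31G(d)//B3LYP-D3(BJ)/def2-SVP in the gas phase, in electronic energy, between the separate, relaxed molecules of the two sides. The series closes with a -40.2 kcal/mol reaction energy at PBE0-D3(BJ)/def2-SVP//B3LYP-D3(BJ)/def2-SVP in the gas phase, in electronic energy, between the separate, relaxed molecules of the two sides.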